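Which bonds have to be made here? Take the step as drawn, `CC[CH:6]=[N+:1]=[N-:9].c1ccc([C:8]#[CH:7])nc1>>CC[C@H:6]1[N:1]=[N:9][CH:7]=[C:8]1c1ccccn1`, and read it from the labels. Two new bonds form, C6-C8 and N9-C7. C6 is the diazo carbon, carrying the ethyl group and one hydrogen, and N9 is the end nitrogen of the diazo unit. On the other molecule, C7 is the alkyne carbon with the hydrogen, and C8 carries the pyridine ring. You can also read off that C6-N1 drops to a single bond, and that C8-C7, drawn triple on the left, stands double on the right. The step drawn here, read from left to right, is a 1,3-dipolar cycloaddition of a diazo compound to an alkyne.

What ties all this together at the saddle point? There the reacting atoms C6, N1, N9, C7 and C8 form a ring of five atoms. That saddle point and the minima on both sides were optimised at B3LYP-D3(BJ)/def2-SVP, and every other level you meet today is a single point on those geometries.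

So what do you ask of them? How high is the barrier, and how far does the number differ from level to level?

Here the level is B3LYP-D3(BJ)/def2-SVP in the gas phase, energies are told in electronic energy and a barrier is measured from the separated molecules, save where something else is named. For the saddle point of this cycloaddition step, the calculation arrives at a barrier of 6.6 kcal/mol at B3LYP-D3(BJ)/def2-SVP in the gas phase, in electronic energy, above the separated molecules. Now keep the geometries and take the first single point: it carries a barrier of 14.0 kcal/mol at B3LYP/def2-SVP//B3LYP-D3(BJ)/def2-SVP in the gas phase, in electronic energy, above the separated molecules. The next single point carries a barrier of 5.8 kcal/mol at PBE0-D3(BJ)/def2-SVP//B3LYP-D3(BJ)/def2-SVP in the gas phase, in electronic energy, above the separated molecules.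

What about the two ends of the path? The geometry's own level gives a -61.5 kcal/mol reaction energy at B3LYP-D3(BJ)/def2-SVP in the gas phase, in electronic energy, between the separate, relaxed molecules of the two sides. The first single point gives a -53.3 kcal/mol reaction energy at B3LYP/def2-SVP//B3LYP-D3(BJ)/def2-SVP in the gas phase, in electronic energy, between the separate, relaxed molecules of the two sides. The next one gives a -70.3 kcal/mol reaction energy at PBE0-D3(BJ)/def2-SVP//B3LYP-D3(BJ)/def2-SVP in the gas phase, in electronic energy, between the separate, relaxed molecules of the two sides.

Now set the barriers against the geometry's own level, in the same order. What does the dispersion term do? At B3LYP-D3(BJ)/def2-SVP, in electronic energy, the D3(BJ) dispersion term lowers the barrier, counted from the separated molecules, by 7.4 kcal/mol. And the remaining level? From B3LYP-D3(BJ)/def2-SVP to PBE0-D3(BJ)/def2-SVP//B3LYP-D3(BJ)/def2-SVP the barrier, counted from the separated molecules, moves by 0.8 kcal/mol: the two values count as about the same; both barriers are in electronic energy in the gas phase.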